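We start from the bonds that change in this reaction: `C1CC1C1(C2CC2)C[C:5](=[O+:7][O-:4])C1>>C1CC1C1(C2CC2)C[C:5]2(C1)[O:4][O:7]2`. C5-O4 forms. C5-O7 drops to a single bond. Now read the left side with care. It holds a four-membered carbon ring, and one ring carbon carries two cyclopropyl groups. Across the ring from that carbon stands C5, double-bonded to O7, which has a positive formal charge. O7 in turn carries O4, which has a negative formal charge. And the right side? It has no formal charges, and it holds a three-membered ring of one carbon and two oxygens. C5 now belongs to both rings. Nothing in the drawing touches the cyclopropyl groups.

As drawn, from left to right, this step is a closure of a carbonyl oxide to a dioxirane.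

How high is the barrier for this closure? And when you say "the barrier", which number do you mean? One saddle point can be quoted as several numbers, all of them correct, so we go through them kind by kind.

What follows is electronic energy at ωB97M-V/def2-TZVP on geometries from B3LYP-D3(BJ)/def2-SVP in the gas phase, with each barrier counted from the reactant at its lowest located minimum, wherever nothing else is named.

What is your starting number? For the closure of `[O-][O+]=C1CC(C2CC2)(C2CC2)C1`, the calculation finds a barrier that comes to 17.7 kcal/mol in electronic energy above the reactant at its lowest located minimum at ωB97M-V/def2-TZVP//B3LYP-D3(BJ)/def2-SVP in the gas phase.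

Now move on to the next kind of energy. Zero-point energy is the vibrational energy that a molecule keeps even in its lowest vibrational state. Bring that term in and you reach a barrier that comes to 16.4 kcal/mol in electronic energy with zero-point energy above the reactant at its lowest located minimum at ωB97M-V/def2-TZVP//B3LYP-D3(BJ)/def2-SVP in the gas phase. Beside that barrier, going from electronic energy to electronic energy with zero-point energy at B3LYP-D3(BJ)/def2-SVP in the gas phase lowers the barrier, counted from the reactant at its lowest located minimum, by 1.3 kcal/mol.

What about enthalpy? Here you have a barrier that comes to 16.2 kcal/mol in enthalpy above the reactant at its lowest located minimum at ωB97M-V/def2-TZVP//B3LYP-D3(BJ)/def2-SVP in the gas phase. Alongside it, going from electronic energy to enthalpy at B3LYP-D3(BJ)/def2-SVP in the gas phase lowers the barrier, counted from the reactant at its lowest located minimum, by 1.5 kcal/mol.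

Now free energy. Your entry point is a barrier that comes to 16.5 kcal/mol in free energy (harmonic, 1 atm) above the reactant at its lowest located minimum at ωB97M-V/def2-TZVP//B3LYP-D3(BJ)/def2-SVP in the gas phase. Beside this value, going from electronic energy to free energy (harmonic, 1 atm) at B3LYP-D3(BJ)/def2-SVP in the gas phase lowers the barrier, counted from the reactant at its lowest located minimum, by 1.2 kcal/mol. Does the treatment of the low modes move it? Take them after Grimme and you read a barrier that comes to 16.5 kcal/mol in free energy (low modes after Grimme, 1 atm) above the reactant at its lowest located minimum at ωB97M-V/def2-TZVP//B3LYP-D3(BJ)/def2-SVP in the gas phase. And the standard state? Go back to harmonic modes, change the standard state, and the calculation puts it at a barrier that comes to 16.5 kcal/mol in free energy (harmonic, 1 M) above the reactant at its lowest located minimum at ωB97M-V/def2-TZVP//B3LYP-D3(BJ)/def2-SVP in the gas phase. Make both changes and you have a barrier that comes to 16.5 kcal/mol in free energy (low modes after Grimme, 1 M) above the reactant at its lowest located minimum at ωB97M-V/def2-TZVP//B3LYP-D3(BJ)/def2-SVP in the gas phase.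

Next, keep the structures and change the method. What does each level give?

Level after level on the same structures (the saddle point and the minima on both sides, from B3LYP-D3(BJ)/def2-SVP), the barrier in electronic energy above the reactant at its lowest located minimum in the gas phase reads 20.2 kcal/mol at B3LYP-D3(BJ)/def2-SVP, 20.9 kcal/mol at M06-2X/6-311+G(d,p), 19.9 kcal/mol at ωB97X-D/6-311+G(d,p), 20.8 kcal/mol at ωB97X-D/def2-SVP and 17.7 kcal/mol at ωB97M-V/def2-TZVP.

How does each one stand against the level of the geometries? Take them one by one. Set against B3LYP-D3(BJ)/def2-SVP, M06-2X/6-311+G(d,p)//B3LYP-D3(BJ)/def2-SVP moves the barrier, counted from the reactant at its lowest located minimum, by 0.7 kcal/mol: the two values count as about the same; both barriers are in electronic energy in the gas phase. Next, set against B3LYP-D3(BJ)/def2-SVP, ωB97X-D/6-311+G(d,p)//B3LYP-D3(BJ)/def2-SVP moves the barrier, counted from the reactant at its lowest located minimum, by 0.3 kcal/mol: the two values count as about the same; both barriers are in electronic energy in the gas phase. Then, set against B3LYP-D3(BJ)/def2-SVP, ωB97X-D/def2-SVP//B3LYP-D3(BJ)/def2-SVP moves the barrier, counted from the reactant at its lowest located minimum, by 0.6 kcal/mol: the two values count as about the same; both barriers are in electronic energy in the gas phase.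

And where does the closure end, at `C1CC1C1(C2CC2)CC2(C1)OO2`?

The step has a reaction energy of -25.5 kcal/mol in electronic energy between the minima at the two ends of the path at ωB97M-V/def2-TZVP//B3LYP-D3(BJ)/def2-SVP in the gas phase.

The step shows a reaction energy of -21.3 kcal/mol in electronic energy between the minima at the two ends of the path at B3LYP-D3(BJ)/def2-SVP in the gas phase.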